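I look at the drawing first: `c1ccc([C:2]#[N+:8][S-:5])cc1.c1coc([CH:4]=[CH2:7])n1>>c1ccc([C:2]2=[N:8][S:5][C@@H:4](c3ncco3)[CH2:7]2)cc1`. C2 carries a phenyl ring and sits in a triple bond to N8. N8 bears the formal plus charge. S5 hangs on N8 and bears the formal minus charge. On the other partner, C4 carries the oxazole ring, attached through the ring carbon between oxygen and nitrogen. C7 is a bare methylene end. C4 and C7 share the double bond.

As drawn, from left to right, this step is a 1,3-dipolar cycloaddition of a nitrile sulfide to an alkene.

Two bonds must form: C2-C7 and S5-C4. C7-C4 drops to a single bond, and C2-N8 drops to a double bond. The product holds a five-membered ring.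

Before any number, I take up the forecaster's reasoning. The forecaster reasoned that the dipole was fragile and high in energy. It thought the conjugated alkene would narrow the orbital gap further. The phenyl and oxazole rings should spread the developing charge imbalance. The soft sulfur end should pull the barrier down. Some cost from the aryl groups and the lost conjugation of the alkene should pull the other way. The forecaster reasoned that two pi bonds would give way to two sigma bonds. The unstable dipole should vanish into a closed ring, so the step should run strongly downhill. The carbon-sulfur bond should temper that somewhat, and lost conjugation should count against the product.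

Now, how high is the climb? I fix my ground first. The level is ωB97M-V/def2-TZVP//B3LYP-D3(BJ)/def2-SVP in the gas phase, the energies are given in electronic energy and a barrier is counted from the separated molecules, unless something else is named. The calculation gives a barrier of 7.2 kcal/mol in electronic energy above the separated molecules at ωB97M-V/def2-TZVP//B3LYP-D3(BJ)/def2-SVP in the gas phase. The blind forecast of 10.0 kcal/mol for the barrier in electronic energy above the separated molecules at ωB97M-V/def2-TZVP//B3LYP-D3(BJ)/def2-SVP in the gas phase turned out 2.8 kcal/mol too high.

I keep this saddle point and change the kind of energy, one stop at a time. The first stop is a barrier of 8.0 kcal/mol in electronic energy with zero-point energy above the separated molecules at ωB97M-V/def2-TZVP//B3LYP-D3(BJ)/def2-SVP in the gas phase. Then comes a barrier of 7.7 kcal/mol in enthalpy above the separated molecules at ωB97M-V/def2-TZVP//B3LYP-D3(BJ)/def2-SVP in the gas phase. The next stop is a barrier of 19.8 kcal/mol in free energy (harmonic, 1 atm) above the separated molecules at ωB97M-V/def2-TZVP//B3LYP-D3(BJ)/def2-SVP in the gas phase.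

Now the soft vibrations. Low modes after Grimme means that each vibration's entropy lies between that of a harmonic oscillator and that of a free rotor, the softer the vibration the closer to the rotor, while zero-point energy and enthalpy stay harmonic. That treatment yields a barrier of 21.1 kcal/mol in free energy (low modes after Grimme, 1 atm) above the separated molecules at ωB97M-V/def2-TZVP//B3LYP-D3(BJ)/def2-SVP in the gas phase.

One switch remains, the standard state. I write down a barrier of 17.9 kcal/mol in free energy (harmonic, 1 M) above the separated molecules at ωB97M-V/def2-TZVP//B3LYP-D3(BJ)/def2-SVP in the gas phase. Beside it stands a barrier of 19.2 kcal/mol in free energy (low modes after Grimme, 1 M) above the separated molecules at ωB97M-V/def2-TZVP//B3LYP-D3(BJ)/def2-SVP in the gas phase.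

Same geometries now, other methods. With the saddle point and the minima on both sides kept as optimised at B3LYP-D3(BJ)/def2-SVP, the barrier in electronic energy above the separated molecules in the gas phase comes to 2.1 kcal/mol at B3LYP-D3(BJ)/def2-SVP, 2.8 kcal/mol at B3LYP-D3(BJ)/6-31G(d), 7.1 kcal/mol at M06-2X/6-31G(d) and 7.2 kcal/mol at ωB97M-V/def2-TZVP. In electronic energy in the gas phase, the change from B3LYP-D3(BJ)/def2-SVP to B3LYP-D3(BJ)/6-31G(d)//B3LYP-D3(BJ)/def2-SVP moves the barrier, counted from the separated molecules, by 0.7 kcal/mol: the two values count as about the same. In electronic energy in the gas phase, the change from B3LYP-D3(BJ)/def2-SVP to M06-2X/6-31G(d)//B3LYP-D3(BJ)/def2-SVP raises the barrier, counted from the separated molecules, by 5.0 kcal/mol.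

Where does the step lead? The calculation shows a reaction energy that comes to -31.3 kcal/mol in electronic energy between the minima at the two ends of the path at B3LYP-D3(BJ)/def2-SVP in the gas phase. I also find a reaction energy that comes to -42.5 kcal/mol in electronic energy between the minima at the two ends of the path at ωB97M-V/def2-TZVP//B3LYP-D3(BJ)/def2-SVP in the gas phase. I finish with a reaction energy that comes to -50.1 kcal/mol in electronic energy between the separate, relaxed molecules of the two sides at ωB97M-V/def2-TZVP//B3LYP-D3(BJ)/def2-SVP in the gas phase. The blind forecast of -45.0 kcal/mol for the reaction energy in electronic energy between the separate, relaxed molecules of the two sides at ωB97M-V/def2-TZVP//B3LYP-D3(BJ)/def2-SVP in the gas phase turned out 5.1 kcal/mol too high.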